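Let us start with one small ring on the board, `O=[C:2]1[O:7][CH2:5][NH:4]1`, and walk around it. C2 carries the carbonyl oxygen and is bonded to O7 and N4; O7 goes on to C5, and C5 is bonded to N4. That gives four ring atoms and four ring bonds. Each of our two paths starts from this same structure and breaks a pair of ring bonds that face each other across the ring. What differs is the pair.

On path 1, N4-C2 and C5-O7 break. The drawing for that path is `O=[C:2]1[O:7][CH2:5][NH:4]1>>[NH:4]=[CH2:5].O=[C:2]=[O:7]`, with `[CH2:5]=[NH:4]` and `O=[C:2]=[O:7]` as the fragments. C2-O7 rises to a double bond, and C5-N4 rises to a double bond.

On path 2 the other pair goes: C5-N4 and C2-O7 break. Here the drawing is `O=[C:2]1[O:7][CH2:5][NH:4]1>>[O:7]=[CH2:5].O=[C:2]=[NH:4]`, with `[CH2:5]=[O:7]` and `[NH:4]=[C:2]=O` as the fragments. C5-O7 rises to a double bond, and N4-C2 rises to a double bond. On both paths the reacting atoms form a ring of four atoms at the transition state.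

Three things stand open for us. How far has each breaking bond come at each transition state? How high is each barrier? And what sets the two transition states apart, beyond their height?

Before we mark any progress on the board, we fix our yardstick: the bond orders are of Wiberg's kind, in the IAO basis, at B3LYP-D3(BJ)/def2-SVP.

Take path 1. In the optimised structure, N4-C2 has covered 32% of the way to its product bond order at the transition state of path 1, and C5-O7 has covered 63% of the way to its product bond order. C5-O7 is further along than N4-C2 at the transition state of path 1. Turning to path 2, C5-N4 has covered 58% of the way to its product bond order at the transition state of path 2, and C2-O7 has covered 73% of the way to its product bond order.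

Heights come next, and they need a convention: barriers are counted from the minimum at the reactant end of the path; unless something else is named they are given in electronic energy, in the gas phase, at ωB97M-V/def2-TZVP//B3LYP-D3(BJ)/def2-SVP. How high is each saddle point? Going from path 1 to path 2 raises the barrier in electronic energy above the minimum at the reactant end of the path at ωB97M-V/def2-TZVP//B3LYP-D3(BJ)/def2-SVP in the gas phase by 4.4 kcal/mol, from 38.2 kcal/mol to 42.6 kcal/mol. Path 1 is favoured over path 2, of the paths computed. We also write up a barrier of 35.0 kcal/mol in electronic energy above the minimum at the reactant end of the path at B3LYP-D3(BJ)/def2-SVP in the gas phase on path 1. Beside it goes a barrier of 41.4 kcal/mol in electronic energy above the minimum at the reactant end of the path at B3LYP-D3(BJ)/def2-SVP in the gas phase on path 2.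

What about the other ends of the two paths, where the fragments stand? The reaction energy in electronic energy between the minima at the two ends of the path at ωB97M-V/def2-TZVP//B3LYP-D3(BJ)/def2-SVP in the gas phase on path 2, 10.8 kcal/mol, is higher than that on path 1, -11.0 kcal/mol.

Now we go back to the saddle points, one question at a time. Where does each one sit along its path? The transition state of path 1 is central, and the transition state of path 2 is late. How do the two compare in synchronicity? The synchronicity at the transition state of path 2, 0.89, is larger than that at the transition state of path 1, 0.67. And the two breaking bonds, taken as a pair on each path? The mean share of their change in bond order that the two breaking bonds have made at the transition state of path 1, 47%, is smaller than that at the transition state of path 2, 65%.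

Does this mean share go along with the barrier here?

In this pair the lower barrier in electronic energy above the minimum at the reactant end of the path at ωB97M-V/def2-TZVP//B3LYP-D3(BJ)/def2-SVP in the gas phase goes with the smaller mean share of their change in bond order that the two breaking bonds have made at the transition state.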